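Take a forecaster who sees the drawn structures and the bonds that change, and who sees no number from the calculation. The reaction as drawn is `o1c(nc(n1)CC)-c1cc(/[C:2](C)=[NH+:5]/c2ccc(cc2)OC)cs1.[c:8]1(C)[cH:3]cc[nH:9]1.c1(ccccc1)OP(Oc1ccccc1)(=O)[O-]>>O(C)c1ccc(cc1)[NH:5][C@@:2](c1cc(-c2nc(no2)CC)sc1)(C)[C@@H:3]1[C:8](C)=[NH+:9]C=C1.c1ccc(OP([O-])(=O)Oc2ccccc2)cc1`. The step is an addition of an indole or pyrrole to an iminium ion, with a phosphate beside both.

Reading the drawing first: in the substrate, C2 is double-bonded to N5, which bears the positive charge and an aryl ring with a methoxy group. C2 also carries a methyl group and a thiophene ring. The pyrrole has its methyl group on C8, C3 is the ring carbon beside it, and N9 bears a hydrogen. In the product, C2-C3 is a new bond, C2-N5 turns into a single bond, C3-C8 drops to a single bond, and C8-N9 rises to a double bond. The positive charge stands on N9. The diphenyl phosphate appears unchanged on both sides.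

The forecaster reasoned that C2 would become a fully substituted centre, and that this should raise the barrier. It reasoned that the aryl group and the thiophene ring should soften the iminium carbon. The forecaster expected the phosphate to quench the cationic character further. The pyrrole would give up the special stability of its ring. Attack at C3 should also be less favourable than attack at the free position beside N9.

The forecaster thought that other effects should help. The iminium would remain a real cation, and the oxadiazole ring should sharpen C2 slightly. The forecaster pictured the phosphate holding the N9 proton too, which should ease the charge into the ring. The forecaster concluded that these effects should combine into one estimate of the barrier. It expected a forming C2-C3 bond of the length typical of cations adding to arene rings.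

Now for the calculation. Counting starts at the reactant-side minimum, in gas-phase electronic energy, if nothing else is said; in that minimum the molecules lie together as a single complex. Both geometries and energies are those of a neural network potential named OrbMol v2.

For this step the calculation returns a barrier of 20.9 kcal/mol. The blind guess of 15.0 kcal/mol for the barrier turned out 5.9 kcal/mol too low. The step as a whole carries a reaction energy that comes to 17.7 kcal/mol between the two end minima, with the products still together as an ion pair. The barrier rests on a single starting conformer.

On to the bonds themselves: GFN2-xTB provided the bond orders, of Wiberg's kind. The forming bond shows a C2-C3 bond order of 0.55 at the transition state. Beside it stands a C2-N5 bond order of 1.21, and the pyrrole ring shows a C3-C8 bond order of 1.16 and a C8-N9 bond order of 1.48.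

That leaves the distance. The calculation places C2-C3 at 1.61 Å at the product end. The optimised saddle point shows C2-C3 at 1.86 Å at the saddle. The forecast of 2.08 Å for C2-C3 lay 0.22 Å too long. The potential imitates ωB97M-V in def2-TZVPD. The energy of the saddle point was raised by four tenths of a kcal/mol, to agree with DFT on steps of this kind.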